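The reactant `C#C[C@H:4]([C@@H]1[N:6]=[CH:1]1)[OH:5]` carries its reacting atoms close to one another. C4 is a carbinol carbon: it bears the hydrogen H4, the hydroxyl oxygen O5 with its hydrogen H5, and an ethynyl group. Its fourth neighbour is the saturated carbon of a three-membered ring, and the other two members of that ring are N6 and C1, joined by a double bond as drawn. In the product `C#C[C:4]([C@@H]1[NH:6][CH2:1]1)=[O:5]` both hydrogens sit on the small ring, and O5 is the oxygen of a ketone that stands next to the ethynyl group.

Setting the two drawings side by side gives the list of changes. C4-H4 breaks and O5-H5 breaks. C1-H4 forms and N6-H5 forms. C1-N6 drops to a single bond, and O5-C4 rises to a double bond. The six reacting atoms H4, C4, O5, H5, N6 and C1 make up a ring at the transition state. The molecule stays in one part throughout.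

What would one anticipate from the drawings alone? The forecaster pictured H5 going over as a proton to the nitrogen and H4 as a hydride to the imine carbon. The forecaster reasoned that the oxygen-hydrogen bond is polar and that the nitrogen lone pair should be a ready acceptor. It mistook the carbon-hydrogen bond for the stiffer one, though the oxygen-hydrogen bond is in fact stiffer, and so reasoned that the new bond to nitrogen should be the further advanced of the two and fairly short. The forecaster thought that the conversion of the unsaturated small ring, with a new carbonyl group conjugated to the alkyne, should place the product below the reactant and should pull the barrier down. The forecaster argued that a hydride shift between two carbons in a six-membered cyclic arrangement should nevertheless be costly, and that the ethynyl group would give only mild help to positive character on C4.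

The geometry of the saddle point comes next. The calculation gives C4-H4 at 1.56 Å and O5-H5 at 1.03 Å and C1-H4 at 1.41 Å and N6-H5 at 1.80 Å at the transition state. For reference, the calculation gives C4-H4 at 1.11 Å in the reactant as the data set optimised it and O5-H5 at 0.98 Å. On the carbon-hydrogen bond that breaks: the blind forecast of 1.32 Å for C4-H4 at the transition state came out 0.24 Å too short. On the bond to nitrogen: the forecast of 1.20 Å for N6-H5 came out 0.60 Å too short.

Lengths of different kinds of bond are awkward to set against each other, and bond orders serve that purpose; bond orders are Wiberg bond orders in the IAO basis and charges are IAO charges, at B3LYP-D3(BJ)/def2-SVP on the data set's geometries. For the two bonds of H4, C4-H4 has made 57% of its change in bond order at the transition state, and C1-H4 has made 48% of its change in bond order. For the two bonds of H5, O5-H5 has made 18% of its change in bond order, and N6-H5 has made 16% of its change in bond order. On the pair that was asked about: the blind forecast that N6-H5 would be further along than C4-H4 at the transition state does not hold: at the transition state, N6-H5 is less advanced than C4-H4. The two bonds of H5 can be set beside each other as well: at the transition state, O5-H5 and N6-H5 are about equally far along. For the four bonds as a group, on average the four forming and breaking bonds stand at 35% of their change in bond order at the transition state, and the transition state is early. The two skeletal bonds show a C1-N6 bond order of 1.42 at the transition state and an O5-C4 bond order of 1.21.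

Is H4 hydride-like at the saddle point? The charges speak to this only in part. The calculation puts 0.13 e on H4 in the reactant as the data set optimised it and 0.05 e on H4 at the transition state. On the carbon that gives it up, it puts 0.08 e on C4 in the reactant as the data set optimised it and 0.23 e on C4 at the transition state. The vibrational analysis of the saddle point gives a single imaginary frequency of 1339i cm-1.

How high is the barrier? A convention is needed for the energies: the level is B97-D3/def2-mSVP in the gas phase and the energies are given in electronic energy, unless something else is named; a barrier is counted from the reactant as the data set optimised it. The saddle point and the energies at B97-D3/def2-mSVP come from the data set of Grambow, Pattanaik and Green, which checked that the motion of the imaginary mode fits the bonds that change and reports no path followed down from the saddle point; ours, on the data set's geometries, are the bond orders, the charges and any energy named at B3LYP-D3(BJ)/def2-SVP. The data set lists this step in the opposite direction: the side told here as the reactant is the one that it lists as the product, and the barrier told here is counted from the data set's own energies of the saddle point and of that side. The calculation gives a barrier in electronic energy at B97-D3/def2-mSVP in the gas phase (above the reactant as the data set optimised it) that comes to 48.0 kcal/mol. On this height: the blind forecast of 33.0 kcal/mol for the barrier in electronic energy at B97-D3/def2-mSVP in the gas phase (above the reactant as the data set optimised it) came out 15.0 kcal/mol too low. The comparison of the two sides yields a reaction energy of -32.1 kcal/mol in electronic energy at B97-D3/def2-mSVP in the gas phase (between the two sides as the data set optimised them). For the way back the calculation gives an 80.1 kcal/mol reverse barrier in electronic energy at B97-D3/def2-mSVP in the gas phase (above the product as the data set optimised it).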